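`CC(C)/[CH:4]=[S+:6]/[O-:8].CO/[CH:5]=[CH:3]/C`

Notes on one pair, for later. What stays the same in both reactions: the partner `CC(C)/[CH:4]=[S+:6]/[O-:8]`, with an isopropyl group on C4, a double bond from C4 to S6, a formal plus charge on S6 and a formal minus charge on O8; and an alkene with a methyl group on C3. Two bonds form in each case, C4-C3 and O8-C5. C3-C5 drops to a single bond, C4-S6 drops to a single bond, and a five-membered ring closes through C3, C4, S6, O8 and C5.

What differs is one group, the one on C5. The methoxy member uses `C/C=C/OC`, and its whole step runs `CC(C)/[CH:4]=[S+:6]/[O-:8].CO/[CH:5]=[CH:3]/C>>CO[C@H:5]1[O:8][S:6][C@@H:4](C(C)C)[C@@H:3]1C`. The methyl member uses `C/[CH:3]=[CH:5]/C`. C5 is itself a reacting atom: it gains the bond to O8. The swap therefore sits directly on an atom that gains a bond.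

Open questions for later me. How high is the barrier with each group? Which of the two new bonds does the swap touch at the transition state, and how? Where does each step end?

Energies now. Energies are given in electronic energy at ωB97M-V/def2-TZVP//B3LYP-D3(BJ)/def2-SVP in the gas phase and a barrier is counted from the separated molecules, unless something else is named. In the calculation, from the methyl member to the methoxy member the barrier in electronic energy above the separated molecules at ωB97M-V/def2-TZVP//B3LYP-D3(BJ)/def2-SVP in the gas phase goes down by 5.7 kcal/mol, from 19.2 kcal/mol to 13.5 kcal/mol.

Next, the two transition states side by side. Bond orders are Wiberg bond orders in the IAO basis, at B3LYP-D3(BJ)/def2-SVP. The group stands on C5. The next bond to ask about is O8-C5. How long is it at each saddle point? In the optimised structures, O8-C5 at the transition state of the methoxy member, 2.43 Å, is longer than that bond at the transition state of the methyl member, 2.27 Å. How far has this bond come in its change of bond order? The share of its change in bond order that O8-C5 has made at the transition state of the methyl member, 29%, is larger than that at the transition state of the methoxy member, 21%.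

Then the other new bond. C4-C3 forms at C3, the neighbour of C5, and C3 carries its methyl group in both members. What is its length at each saddle point? C4-C3 at the transition state of the methoxy member, 2.11 Å, is shorter than that bond at the transition state of the methyl member, 2.19 Å. And its share of the change in bond order? The share of its change in bond order that C4-C3 has made at the transition state of the methyl member, 40%, and that at the transition state of the methoxy member, 44%, are about the same.

Inside the methoxy member, which of the two new bonds has come further? At the transition state of the methoxy member, C4-C3 is further along than O8-C5. Where do the transition states lie on their paths? The transition state is early in both members.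

Now the other end of the path: the ring `CO[C@H]1OS[C@@H](C(C)C)[C@@H]1C` for the methoxy member and the ring `CC(C)[C@@H]1SO[C@H](C)[C@H]1C` for the methyl member. For these two, the reaction energy in electronic energy between the separate, relaxed molecules of the two sides at ωB97M-V/def2-TZVP//B3LYP-D3(BJ)/def2-SVP in the gas phase for the methyl member, -37.9 kcal/mol, is higher than that for the methoxy member, -41.0 kcal/mol.

Does the O8-C5 distance at the transition state go along with the barrier here?

In this pair the lower barrier in electronic energy above the separated molecules at ωB97M-V/def2-TZVP//B3LYP-D3(BJ)/def2-SVP in the gas phase goes with the longer O8-C5 distance at the transition state.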